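Which bonds does the step `C/[C:6](=[N:7]\c1ccoc1)[O:5][c:4]1ccccc1>>C[C:6]([N:7](c1ccoc1)[c:4]1ccccc1)=[O:5]` make and break, and what stands at its reacting atoms?

The step drawn here, read from left to right, is a Chapman rearrangement.

C4-N7 is the bond to be made, and C4-O5 is the bond to be broken: C4, a carbon of the phenyl ring, passes from O5 to N7. The molecule on the left is a phenyl imidate. Its carbon C6 carries a methyl group, a single bond to O5 and a double bond to N7. O5 links C6 to the phenyl ring, and N7 carries a furan ring, attached through a ring carbon that has no bond to the ring oxygen. The furan is a five-membered ring of four carbons and one oxygen, and the phenyl group is a six-membered ring of carbons. The molecule on the right is an acetamide in which the nitrogen bears two aryl groups. In it, O5 is bound to C6 alone: O5-C6 rises to a double bond, and C6-N7 drops to a single bond. C6 is now the carbonyl carbon of an acetyl group, with the methyl group, O5 and N7 as its partners. N7 has three carbon partners: C4, C6 and the furan ring carbon. The two molecules are isomers, and neither carries a formal charge as drawn.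

The geometries come from B3LYP-D3(BJ)/def2-SVP and stay the same at both levels; by reaction energy is meant the difference between the reactant and the product, each at its lowest located minimum; all energies are electronic energies in the gas phase.

At B3LYP/def2-SVP this step's reaction energy is -16.1 kcal/mol; at B3LYP-D3(BJ)/def2-SVP it is -19.3 kcal/mol: a shift of -3.2 kcal/mol.

Among the 151 steps counted for this class, the median shift is -2.4 kcal/mol, with eight of ten between -3.4 kcal/mol and -1.7 kcal/mol; this step, one of those counted, lies inside that span.

As to a further step of the class, the estimate of the reaction energy at B3LYP-D3(BJ)/def2-SVP is the value at B3LYP/def2-SVP less 2.4 kcal/mol, give or take 1.0 kcal/mol, as far as that span reaches from the median; that margin is on the change of level alone.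

For this step the rule yields -16.1 kcal/mol less 2.4 kcal/mol, that is -18.5 kcal/mol, against -19.3 kcal/mol at B3LYP-D3(BJ)/def2-SVP, a gap of 0.8 kcal/mol, inside the margin.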